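`C[c:8]1[n:2][cH:9][cH:1][n:5][n:10]1.CC(=O)N[C:3](C)=[CH2:4]>>CC(=O)N[C@@:3]1(C)[C@@H:1]2[CH:9]=[N:2][C@@:8](C)([N:10]=[N:5]2)[CH2:4]1`

`C[c:8]1[n:2][cH:9][cH:1][n:5][n:10]1.C[C:3](C)=[CH2:4]>>C[C@:8]12[N:2]=[CH:9][C@H:1]([N:5]=[N:10]1)[C:3](C)(C)[CH2:4]2`

Read from left to right, both reactions drawn here are of one class: each is a Diels-Alder reaction of an azine with an alkene or allene.

The single change between the two structures sits on C3 of the alkene: the acetamido member carries an acetamido group there, bound through its nitrogen, where the methyl member carries a methyl group. Beside that group, C3 bears a further methyl group in both members, and its double-bond partner C4 is a methylene end. The other molecule is the same in both reactions: an azine, a six-membered ring of three nitrogens, N2, N5 and N10, and three carbons, C1, C8 and C9, with a methyl group on C8. Two bonds form, C8-C4 and C1-C3, and they join the alkene across the ring at C8 and C1. The changed group stands directly on an atom that receives one of these new bonds. No bond breaks as drawn. C4-C3 drops to a single bond. In the ring, C8-N10, N5-C1, C8-N2 and C9-C1 each drop to a single bond, while N10-N5 and N2-C9 each rise to a double bond. Each product is a bicycle with bridgehead carbons C1 and C8, joined by three two-atom bridges: C4-C3, N10-N5 and N2-C9. C3 is now a saturated ring carbon, holding acetamido and methyl groups in the acetamido member's product and two methyl groups in the methyl member's.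

Each structure is the one optimised at B3LYP-D3(BJ)/def2-SVP, whatever the level of its energy; two barriers that lie 1.0 kcal/mol or less apart count as too close to call; electronic energy and the gas phase apply to every barrier here; either member's barrier starts from the separated molecules.

The barriers at B3LYP-D3(BJ)/def2-SVP are 15.3 kcal/mol for the acetamido member and 17.6 kcal/mol for the methyl member; between the two lies a gap of 2.3 kcal/mol, the acetamido member being the lower.

At B3LYP-D3(BJ)/def2-TZVP one finds a barrier of 19.7 kcal/mol for the acetamido member and of 21.6 kcal/mol for the methyl member; the gap is 1.9 kcal/mol, and the lower barrier is the acetamido member's.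

With the change of level the acetamido member's barrier moves by +4.4 kcal/mol and the methyl member's by +4.0 kcal/mol; the methyl member's barrier less the acetamido member's makes a gap of +2.3 kcal/mol before the change and of +1.9 kcal/mol after, a move of 0.4 kcal/mol.

Among 406 counted pairs that 314 reactions of the class form, by size, the median move is 4.3 kcal/mol for a barrier and 0.6 kcal/mol for a gap, and eight gaps of ten move by 1.3 kcal/mol or less; counted over the 254 pairs whose gap is called at B3LYP-D3(BJ)/def2-SVP: the same order at B3LYP-D3(BJ)/def2-TZVP in 203, the other order in none, too close to call in 51; the count takes in this pair too.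

Should a further pair of this class come up, the gap at B3LYP-D3(BJ)/def2-TZVP is estimated as the gap at B3LYP-D3(BJ)/def2-SVP, plus or minus 1.3 kcal/mol in eight cases of ten; against a gap's 0.6 kcal/mol, a barrier's own median move is 4.3 kcal/mol: twice as much or more; these numbers are on the change of level alone, not on how true either level is.

Worked on this pair: a move of 0.4 kcal/mol, within the allowance of 1.3 kcal/mol; and the order stands: the lower barrier is the acetamido member's at B3LYP-D3(BJ)/def2-SVP and at B3LYP-D3(BJ)/def2-TZVP.

How often such an estimate holds was counted on some computed cases of the class; for further cases it may hold less often.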